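`C[CH:2]=[N+:3]=[N-:9].C[C:7]#[C:6]C1CCC1`

Notes for later, on this one. The ring to watch has five atoms: C2, N3, N9, C6 and C7. The reaction as drawn is `C[CH:2]=[N+:3]=[N-:9].C[C:7]#[C:6]C1CCC1>>C[C@@H:2]1[N:3]=[N:9][C:6](C2CCC2)=[C:7]1C`. As drawn, from left to right, this step is a 1,3-dipolar cycloaddition of a diazo compound to an alkyne.

Going through the partners. In `C[CH:2]=[N+:3]=[N-:9]`, C2 carries a methyl group and one hydrogen and is double-bonded to N3; N3 has the formal positive charge, and N9, the terminal nitrogen, has the formal negative charge. In `C[C:7]#[C:6]C1CCC1`, C7 and C6 share the triple bond, with a methyl group on C7 and the cyclobutyl group on C6. The chain of three atoms C2, N3, N9 and the pair C7, C6 make up the five atoms of the ring.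

On the other side of the arrow, in `C[C@@H:2]1[N:3]=[N:9][C:6](C2CCC2)=[C:7]1C`, the ring is closed: C2 is bonded to C7, and N9 to C6. So two bonds form, C2-C7 and N9-C6. C2-N3 drops to a single bond. C7-C6 goes from a triple bond to a double bond, with the cyclobutyl group still on C6 and the methyl group still on C7. C2 now has four different neighbours: hydrogen, the methyl group, N3 and C7.

Two conventions for everything below. What follows is electronic energy at B3LYP-D3(BJ)/def2-SVP in the gas phase, with each barrier counted from the complex of the two partners, wherever nothing else is named. Bond orders are Wiberg bond orders in the IAO basis and charges are IAO charges.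

Along the path the bonds change in one stage. Where does the transition state lie? The transition state is reached at 30% of the stretch of the path in which the bonds change. How high does it stand? The calculation gives a barrier that comes to 19.0 kcal/mol above the complex of the two partners, in electronic energy at B3LYP-D3(BJ)/def2-SVP in the gas phase. Beside that comes a barrier that comes to 20.8 kcal/mol above the complex of the two partners, in electronic energy at ωB97M-V/def2-TZVP//B3LYP-D3(BJ)/def2-SVP in the gas phase. Is the transition state early or late? Early or late is judged here by the bond orders: on average the two forming bonds have come 26% of their way at the transition state (early under 40%, late over 60%), which makes it early; the place on the way, in per cent of the stretch, is a second measure.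

The bonds to keep an eye on from here are C2-C7 and N9-C6, the two that close the ring. How do they look beyond the transition state? The point at 52% of the stretch of the path in which the bonds change has an electronic energy at B3LYP-D3(BJ)/def2-SVP in the gas phase of 10.4 kcal/mol above the complex of the two partners, with 1.97 Å for C2-C7 (bond order 0.64), 2.13 Å for N9-C6 (0.51). And where do C2-C7 and N9-C6 stand as the stretch runs out? The point at 99% of that stretch has an energy of -35.8 kcal/mol, with 1.54 Å for C2-C7 (bond order 0.98), 1.56 Å for N9-C6 (0.98).

The point at 99% of that stretch is not the path's end: its energy stands 12.7 kcal/mol above the minimum at the product end of the path. The step comes with a -48.5 kcal/mol reaction energy between the minima at the two ends of the path, in electronic energy at B3LYP-D3(BJ)/def2-SVP in the gas phase.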